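Which groups sit on or next to the reacting atoms of `COC(=O)[C:9](/[CH:3]=[N:2]/c1cc(F)cc(F)c1)=[N+:7]=[N-:5]>>COC(=O)[c:9]1[cH:3][n:2](-c2cc(F)cc(F)c2)[n:5][n:7]1`?

The step drawn here, read from left to right, is a ring closure of an alpha-diazoimine to a 1,2,3-triazole.

C9 has three neighbours: the carbonyl carbon of the methyl ester group, C3 and N7. C3 bears one hydrogen and is double-bonded to N2. N2 carries a phenyl ring with two fluorine atoms, both meta to the ring carbon attached to N2. N7 is the inner nitrogen of the diazo group and has a formal positive charge. N5 is the terminal nitrogen, has a formal negative charge and is bonded to N7 alone.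

How are these atoms linked in the reactant? They form an open chain in the sequence N2, C3, C9, N7, N5. N2 and N5 stand at its two ends, and the ester group and the fluorinated phenyl ring hang from C9 and N2.

Which bonds change between the two drawn structures? N2-N5 forms, and this new bond joins the two ends of the chain. N2-C3 drops to a single bond, and so does N7-C9. C3-C9 rises to a double bond. N5 and N7 remain bonded to each other.

What is new in the product, `COC(=O)[c:9]1[cH:3][n:2](-c2cc(F)cc(F)c2)[n:5][n:7]1`? It holds a five-membered ring of two carbons and three nitrogens, closed by the N2-N5 bond. N7 and N5 are formally uncharged in it. N2 now bears three neighbours: the fluorinated phenyl ring, C3 and N5. C3 keeps its hydrogen, and C9 keeps the ester group.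

Both barriers are electronic energies in the gas phase, counted from the reactant at its lowest located minimum, on geometries from B3LYP-D3(BJ)/def2-SVP.

7.7 kcal/mol at B3LYP-D3(BJ)/def2-SVP, 8.8 kcal/mol at B3LYP-D3(BJ)/def2-TZVP: this step's barrier moves by +1.1 kcal/mol between the two.

Eight of ten of the 64 steps of its class computed alike show a move between +0.4 kcal/mol and +1.3 kcal/mol, with a median of +1.0 kcal/mol: this step lies inside that span.

The barrier at B3LYP-D3(BJ)/def2-SVP with the class's median added came within 0.6 kcal/mol of the barrier at B3LYP-D3(BJ)/def2-TZVP in eight of ten or more of these steps: allow for as much on a next step of the class.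

Tried on this step: 8.7 kcal/mol expected, 8.8 kcal/mol found at B3LYP-D3(BJ)/def2-TZVP: off by 0.1 kcal/mol, inside the allowance.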